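`C[c:7]1[c:3](N)[c:6](C)[nH][c:1]1O`

C1-C6, C1-C7, C3-C7 and C3-C6 are the bonds to be made and broken in `C[c:7]1[c:3](N)[c:6](C)[nH][c:1]1O>>C[C:7]1=[C:3](N)[C@@:6]2(C)N[C@@:1]12O`. In this step, as in every member of its class, a carbon-carbon bond forms, an aromatic carbon-carbon bond becomes a double bond, two aromatic carbon-carbon bonds become single bonds and two aromatic carbon-nitrogen bonds become single bonds; the members are steps that start from one molecule, all from two public data sets and recomputed here. Membership goes by the changing bonds and by which of them share an atom, not by what else the molecule bears; the largest member has 9 non-hydrogen atoms. The starting material is a substituted pyrrole: one five-membered ring of C1, C7, C3, C6 and a nitrogen that carries a hydrogen. That nitrogen stands between C1 and C6, the two carbons that have to bond to each other across the ring. C1 bears a hydroxy group, C7 a methyl group, C3 an amino group and C6 a second methyl group. C1-C6 forms as the new bond. C1-C7 drops to a single bond, C3-C7 rises to a double bond and C3-C6 drops to a single bond. The product has two small rings that share the new bond: a three-membered ring of C1, C6 and the nitrogen, and a four-membered ring of C1, C7, C3 and C6 that holds the double bond. C1 and C6 are now saturated carbons at the ring fusion, C1 with its hydroxy group and C6 with its methyl group, while the amino group and the other methyl group stand on the double bond. The geometries come from B3LYP-D3(BJ)/def2-SVP; the barriers, electronic energies in the gas phase, count from the minimum at the reactant end of the path. Between B3LYP-D3(BJ)/def2-SVP and ωB97M-V/def2-TZVP this step's barrier moves by -2.0 kcal/mol: from 84.6 kcal/mol to 82.6 kcal/mol. For that change the class's median is -2.7 kcal/mol over 60 steps computed alike; eight of ten lie between -3.5 kcal/mol and -1.8 kcal/mol; this step lies inside that span. For a next step computed alike expect the barrier at ωB97M-V/def2-TZVP within 0.9 kcal/mol of its barrier at B3LYP-D3(BJ)/def2-SVP plus the class's median: it held in eight of ten or more of these steps. With nothing added this step's barriers at B3LYP-D3(BJ)/def2-SVP and at ωB97M-V/def2-TZVP lie 2.0 kcal/mol apart; once the median is added the distance is 0.7 kcal/mol (the sum: 81.9 kcal/mol): within the allowance. The 60 steps counted include this step.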